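How large is the barrier? I turn to the drawing of the aryl aldehyde and the iridium hydride complex: `COc1c(Br)cc([CH:5]=[O:2])c(OCc2ccccc2)c1Br.[IrH+:6]<-1<-2<-3<-45(<-[c]6(C)[c]1(C)[c-]2([c]3(C)[c]46C)C)<-[NH2:7]CC[N:3]5S(C)(=O)=O>>COc1c(Br)cc([CH2:5][OH:2])c(OCc2ccccc2)c1Br.[Ir+:6]1<-2<-3<-4<-5(<-[c]6([c]2([c-]3(C)[c]5(C)[c]46C)C)C)[NH:7]CC[N:3]1S(C)(=O)=O`

An arrow marks a ligand atom that lends electrons to the metal, and arrows from neighbouring carbons stand together for one side-on hold. Geometries and energies rest on a neural network potential named OrbMol v2. What sits on the metal? The ligands on Ir6 at the start include pentamethylcyclopentadienyl and a mesylated ethylenediamine. The charges drawn on the metal and on its ring cancel, and the complex is neutral. I find H6 on Ir6. I find H7 on N7, and N3 carries the sulfonyl group. A carbon chain joins N7 to N3, and both nitrogens hold the metal. Now the aldehyde. C5 holds O2 and the aryl ring. That ring carries bromines, a methoxy group and a benzyloxy group. As the drawing has it, C5-H6 and O2-H7 form while Ir6-H6 and N7-H7 break. What happens here is the reduction of a carbonyl group by an iridium hydride and the amine bound beside it. At the start and at the end the two drawn molecules form a single complex. The aromatic ring on C5 points away from the ring ligand of Ir6, and the opposite arrangement was not computed.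

The forecaster was given the drawing, the kind of step, the method and a note on the starting form, and no number. The forecaster took H6 for a strongly hydridic hydrogen, with the electron-rich ring ligand pushing density onto iridium, and H7 for a proton made acidic by coordination and by the sulfonyl-bearing chelate. It placed the aldehyde in an outer-sphere ring, with O2 hydrogen-bonded to H7 and C5 within reach of H6. It judged C5 a good electrophile, pulled on by the bromines, with the methoxy and benzyloxy donors offsetting this only partly. It reasoned that a hydrogen-bonded start left little to climb, with the hydride leading and the proton following late in a concerted but asynchronous step. It judged that the reactive carbonyl suggested an early saddle point, with the new carbon-hydrogen contact still long and the bond from metal to hydride only a little stretched. On the product side it weighed the new carbon-hydrogen and oxygen-hydrogen bonds against an unsaturated amido metal, a cost softened by nitrogen donation and by the alcohol hydrogen-bonding back to N7, and it settled on a mildly downhill step.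

Now I read the calculation. OrbMol v2 approximates ωB97M-V/def2-TZVPD; a small network trained at that level on similar steps corrected the electronic energies. Zero-point energy is missing from the electronic energies, and a hydrogen moves in this step. Barriers count from the starting form, in gas-phase electronic energy. The answer to my question is a climb of 15.0 kcal/mol to the saddle point. The start is one located arrangement of the partners, in one conformer, which need not be the lowest. For the barrier the guess stood at 7.0 kcal/mol, 8.0 kcal/mol too low. The step ends 1.5 kcal/mol below its start. On the end minus the start the forecaster said -4.0 kcal/mol, which is 2.5 kcal/mol too low. The same profile gives 16.5 kcal/mol for the reverse step.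

I take the metal side first. Ir6-H6 is 1.59 Å in the reactant form and 1.90 Å at the transition state. For Ir6-H6 at the saddle the guess stood at 1.70 Å, 0.20 Å too short. Then the carbon side. C5-H6 is 1.23 Å in the transition structure and 1.09 Å in the product form. The guess for C5-H6 at the saddle, 1.62 Å, ended up 0.39 Å too long. At the saddle point the hydride lies nearer to carbon than to the metal but still bridges both, and the proton is on the move. I follow the other hydrogen now. N7-H7 passes from 1.02 Å in the reactant form to 1.14 Å in the transition state. No length is given for O2-H7 at the transition state, where the method is less sure. O2-H7 is 0.98 Å in the product form. The carbonyl is next. At the transition state O2-C5 comes to 1.32 Å; it is 1.22 Å in the reactant form and 1.41 Å in the product form. I check the bridge geometry. At the saddle point the angle Ir6-H6-C5 comes to 153°, and at the transition state the angle N7-H7-O2 comes to 166°. Last, the chelate. Ir6-N7 is 2.15 Å in the reactant form, 2.10 Å in the transition structure and 1.99 Å in the product form. At the saddle point Ir6-N3 comes to 2.08 Å; it is 2.14 Å in the reactant form and 2.00 Å in the product form. Only this one step of the cycle was computed.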